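`C[C:6]1=[C:5](c2ccc(Br)cc2)[CH2:2][C:3](=O)[O:4][CH2:9]1>>C[C:6]([C:5](c1ccc(Br)cc1)=[CH2:2])=[CH2:9].O=[C:3]=[O:4]`

`CC(=O)O[C:5]1=[C:6](C)[CH2:9][O:4][C:3](=O)[CH2:2]1>>CC(=O)O[C:5]([C:6](C)=[CH2:9])=[CH2:2].O=[C:3]=[O:4]`

The two reactions shown share their class: either one, taken from left to right as drawn, is a retro-hetero-Diels-Alder loss of carbon dioxide from a 3,6-dihydro-2-pyranone to a diene.

The single change between the two structures is the group on C5: a 4-bromophenyl ring in the 4-bromophenyl member, an acetoxy group in the acetoxy member. On the left-hand side of each reaction stands a six-membered cyclic ester with one carbon-carbon double bond in the ring. Reading round that ring from the carbonyl carbon C3, there is the ring oxygen O4, the methylene carbon C9, C6 with its methyl group, C5, double-bonded to C6, and the methylene carbon C2, which closes back onto C3. On the right-hand side stand two molecules: an open-chain diene and carbon dioxide. The bond changes are the same for both members. C2-C3 breaks, and C9-O4 breaks. C2-C5 rises to a double bond, C6-C9 rises to a double bond, and O4-C3 rises to a double bond. C5-C6 drops to a single bond. C3 and O4 now belong to the carbon dioxide, while C2 and C9 are the two methylene ends of the diene. The changed group sits directly on C5, an atom whose bonds change, on both sides of each reaction. In the 4-bromophenyl member a ring carbon is bonded to C5, with the bromine para to that carbon. In the acetoxy member the group's oxygen is bonded to C5. On the left-hand side C5 is the ring atom next to C2; on the right-hand side it is an inner carbon of the diene, bonded to C2 and C6.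

Only the medium changes; the reaction energies stay electronic and at B3LYP-D3(BJ)/def2-SVP; the structures of reactants and products were optimised once, in the gas phase, and both media use them; both reaction energies are defined alike: the difference between the separate, relaxed molecules of the two sides, with the left-hand side subtracted; lower means more negative or less positive, and a lower member is named only where the two differ by more than 1.0 kcal/mol.

In the gas phase the reaction energy of the 4-bromophenyl member is 4.2 kcal/mol and that of the acetoxy member 4.3 kcal/mol: a difference of 0.1 kcal/mol, too close to call.

The 4-bromophenyl member has a reaction energy of 8.5 kcal/mol in a conductor-like polarizable continuum model of acetonitrile, the acetoxy member one of 6.7 kcal/mol; the difference comes to 1.8 kcal/mol, and the lower value belongs to the acetoxy member.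

The acetoxy member's reaction energy less the 4-bromophenyl member's equals the energy of an exchange on paper, in which the acetoxy member's reaction runs forwards and the 4-bromophenyl member's backwards.

As the medium changes, the 4-bromophenyl member's reaction energy shifts by +4.3 kcal/mol, the acetoxy member's by +2.4 kcal/mol; that takes the difference from +0.1 kcal/mol to -1.8 kcal/mol: a change of 1.9 kcal/mol.

Within the class (300 counted pairs from 247 reactions), a reaction energy shifts by 3.2 kcal/mol in the median, a difference by 0.5 kcal/mol (sizes only); eight in ten differences change by 1.0 kcal/mol at most; a lower member can be named in the gas phase in 215 pairs: in the conductor-like model of acetonitrile the same member is lower in 198, the other in 1, and the call is too close in 16; this pair was itself counted.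

If the pair is a new one of this class, carry the difference in the gas phase over unchanged; eight times out of ten the difference in the conductor-like model of acetonitrile lies within 1.0 kcal/mol of that; the ranking is kept in 198 of 215 ranked pairs; single reaction energies are shifted at least twice as much, 3.2 kcal/mol against 0.5 kcal/mol in the median; the accuracy of the continuum model is not what these counts test.

Carried over unchanged, this pair's difference would be off by 1.9 kcal/mol, outside the 1.0 kcal/mol allowed; in the gas phase no lower member can be named, while in the conductor-like model of acetonitrile the acetoxy member lies lower.

How often such an estimate holds was counted on some computed cases of the class; for further cases it may hold less often.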